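On the left of `C[SiH:7](C)[CH2:4][C:3](c1cc(F)cc(F)c1)=[O:9]>>C[SiH:7](C)[O:9][C:3](c1cc(F)cc(F)c1)=[CH2:4]`, a silicon atom with two methyl groups and one hydrogen sits on a methylene carbon, and that carbon stands next to a ketone carbon that carries a difluorinated phenyl ring. The step drawn here, read from left to right, is a 1,3-shift of a silyl group from carbon to oxygen.

The reactant is a single neutral molecule, and its labelled chain runs Si7, C4, C3, O9. Si7 bears the two methyl groups and the hydrogen, and its fourth bond goes to C4. C4 is the methylene carbon: besides Si7 and C3, it bears two hydrogens. C3 is the carbonyl carbon, double-bonded to O9 and single-bonded to C4, and its third neighbour is a carbon of the aryl ring. That ring has six carbons. Two of them carry fluorine, each in a meta position to the carbon bonded to C3, and the ring carbon between the two fluorines stands para to it. O9 is terminal in the reactant: C3 is its one neighbour, and the two carbons of the chain lie between it and Si7.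

Between the two sides, one bond forms, one breaks, and two change their order. Si7-O9 forms, and Si7-C4 breaks. C4-C3 rises to a double bond, and C3-O9 drops to a single bond. The methyl groups, the hydrogen on Si7, the two hydrogens on C4 and the fluorinated ring take part in none of these changes as drawn. What is new in the product `C[SiH:7](C)[O:9][C:3](c1cc(F)cc(F)c1)=[CH2:4]` is an oxygen bridge between silicon and carbon: O9 now bears Si7 and C3, and C4 is a methylene end double-bonded to C3, which still carries the aryl ring.

Both barriers count from the reactant at its lowest located minimum, at B3LYP-D3(BJ)/def2-SVP in the gas phase, with geometries and harmonic frequencies of that level; in this class one molecule passes through the saddle point. Added here is the change in zero-point energy, the energy that a molecule's vibrations keep even at absolute zero. In electronic energy 33.1 kcal/mol, with zero-point energy 32.1 kcal/mol: this reaction's correction comes to -1.0 kcal/mol. 135 reactions of the class are counted: their median correction is -1.0 kcal/mol, and four of five run from -1.2 kcal/mol to -0.8 kcal/mol. A margin of 0.2 kcal/mol around the electronic barrier less 1.0 kcal/mol took in at least four in five of these reactions: keep it for a further reaction. 33.1 kcal/mol less 1.0 kcal/mol leaves 32.1 kcal/mol; computed: 32.1 kcal/mol; the gap, 0.0 kcal/mol, lies inside the margin.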